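`COC(=O)[CH:2]=[N+:1]=[N-:9].CS(=O)(=O)/[N:7]=[CH:3]/C`

A methyl ester group sits on C2 of `COC(=O)[CH:2]=[N+:1]=[N-:9]`, where one hydrogen and the chain of N1 and N9 complete the carbon's bonds. In `CS(=O)(=O)/[N:7]=[CH:3]/C`, a methanesulfonyl group sits on N7, and C3 carries a methyl group and one hydrogen. The right-hand side holds one molecule, `COC(=O)[C@@H:2]1[N:1]=[N:9][N:7](S(C)(=O)=O)[C@@H:3]1C`. As drawn, from left to right, this step is a 1,3-dipolar cycloaddition of a diazo compound to an imine. The diazo reactant is methyl diazoacetate, drawn with a positive charge on N1 and a negative charge on N9. The imine has one carbon-nitrogen double bond, C3-N7. The product is a neutral molecule with a five-membered ring made of C2, N1, N9, N7 and C3. Two bonds are new there: C2-C3 forms between the ester-bearing carbon and the methyl-bearing carbon, and N9-N7 forms between the end of the diazo chain and the imine nitrogen. No bond is lost outright. C2-N1 drops to a single bond, and C3-N7 drops to a single bond. The formal charges on N1 and N9 are gone. C2 and C3 are both drawn as stereocentres in the product. All energies are electronic energies in the gas phase; both levels are run on one set of geometries, from B3LYP-D3(BJ)/def2-SVP; reaction energies are differences between the separate, relaxed molecules of the two sides. For this step the calculation gives a reaction energy of -13.7 kcal/mol at B3LYP-D3(BJ)/def2-SVP and of -5.8 kcal/mol at B3LYP-D3(BJ)/def2-TZVP, a shift of +7.9 kcal/mol. Among the 68 steps counted for this class, shifts run from +5.6 kcal/mol to +8.4 kcal/mol in eight cases of ten, with a median of +6.8 kcal/mol; this step is among those counted and lies inside that span. With a further step of this class in hand, the reaction energy at B3LYP-D3(BJ)/def2-TZVP is estimated as the one at B3LYP-D3(BJ)/def2-SVP plus 6.8 kcal/mol, usually to within 1.6 kcal/mol (how far that span reaches from its median); such a margin covers the move from one level to the other and says nothing of the error left at the second. For this step the rule yields -13.7 kcal/mol plus 6.8 kcal/mol, that is -6.9 kcal/mol; the value computed at B3LYP-D3(BJ)/def2-TZVP is -5.8 kcal/mol; the difference, 1.1 kcal/mol, is inside the margin.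

How often such an estimate holds was counted on some computed cases of the class; for further cases it may hold less often.

With the geometries unchanged, a better level, ωB97M-V/def2-TZVP, gives this step a reaction energy of -15.3 kcal/mol.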